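`c1coc([CH2:7]/[CH:6]=[CH:8]\[CH:3]=[CH2:5])n1`

Look at the substrate and the oxazole ring is the group to note: it is joined to C7 through the ring carbon that lies between oxygen and nitrogen. C7 is a methylene, carrying H7 and one other hydrogen, so this carbon sits between the ring and the diene. From C7 the chain runs on through C6, C8 and C3 to C5, with double bonds between C6 and C8 and between C3 and C5. C5 is the terminal methylene. The double bond between C6 and C8 is drawn cis, with C7 and C3 on the same side of it.

The reaction as drawn is `c1coc([CH2:7]/[CH:6]=[CH:8]\[CH:3]=[CH2:5])n1>>c1coc(/[CH:7]=[CH:6]\[CH:8]=[CH:3]/[CH3:5])n1`.

Compare the two ends of the arrow. The carbon skeleton is the same on both sides and the oxazole ring is untouched. One molecule goes in and one comes out, with no reagent on either side. C7 goes from two hydrogens to one, and C5 goes from two hydrogens to three, so the terminal methylene has become a methyl group. C6, C8 and C3 carry one hydrogen each on both sides of the arrow. The traveller is H7, carried from one end of a five-carbon stretch to the other. The double bonds shift by one position along the chain to make room for it. In the product, C7 is an alkene carbon standing directly on the ring, and the ring is conjugated with both double bonds, which are each drawn cis. In the substrate, the methylene at C7 cuts the diene off from the ring.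

So how high is the barrier for this hydrogen move?

No structure was relaxed in a solvent: each number there rests on single points at the gas-phase geometries and is set against the gas phase; energies are electronic, at B3LYP-D3(BJ)/def2-SVP, the barrier counted from the minimum at the reactant end of the path; 0.5 kcal/mol or less counts as about the same.

The calculation gives this hydrogen move a barrier of 31.6 kcal/mol in the gas phase.

In acetonitrile the conductor-like model lowers the barrier by 0.3 kcal/mol and SMD lowers it by 0.3 kcal/mol: both count as about the same as in the gas phase.

In toluene the conductor-like model lowers the barrier by 0.1 kcal/mol and SMD lowers it by 0.2 kcal/mol: both count as about the same as in the gas phase.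

In the conductor-like model the barrier comes out about the same in acetonitrile and in toluene: 0.2 kcal/mol apart.

The charges are IAO charges.

The named atoms are H7 and the chain carbons C7, C6, C8, C3 and C5: at them H7-C7 breaks, H7-C5 forms, C7-C6 and C8-C3 rise to double bonds, and C6-C8 and C3-C5 drop to single bonds.

Signs aside, the named atoms bear about as much charge at the transition state as at the reactant end of the path.

Take 100 steps computed alike whose named atoms bear about as much charge, signs aside, at the transition state: acetonitrile in the conductor-like model lowers the barrier in 51 of them, leaves it about the same in 33 and raises it in 16; this step is among the 33 with about the same barrier; in SMD acetonitrile leaves this step's barrier about the same.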